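Let us put up the bonds to be made and broken, with the step they belong to: `C[C:9]1=[CH:6][CH:4]=[CH:2]C1.CN(C)C(=O)[C:5]#[CH:8]>>CN(C)C(=O)[C:5]1=[CH:8][C@@:9]2(C)C[C@@H:2]1[CH:4]=[CH:6]2`. Two bonds form, C9-C8 and C2-C5, and no bond breaks. In the ring of `C[C:9]1=[CH:6][CH:4]=[CH:2]C1`, C9-C6 drops to a single bond and C4-C2 drops to a single bond, while C6-C4 rises to a double bond. On the alkyne `[CH:8]#[C:5]C(=O)N(C)C`, C8-C5 goes from a triple bond to a double bond, and the dimethylamide group stays on C5. The methyl group stays on C9, and the methylene carbon of the ring links C9 and C2 in the product.

As drawn, from left to right, this step is a Diels-Alder reaction with an alkyne as the dienophile. Turning an acyl group about its bond to the alkyne carbon can give more than one saddle point, and only one of them is given here, so its barrier is not shown to be the lowest; a check of eight reactions of amide, aldehyde, trifluoromethyl ketone and diester alkynes (b3lyp-d3bj with def2-svp, up to five starts each) found two to four, the two lowest about the same in height on six, close on two.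

At the saddle point the reacting atoms form a ring of six atoms. We have this saddle point and the minima on both sides as optimised at B3LYP-D3(BJ)/def2-SVP, and each of the other levels we come to is a single point on those geometries. How high does the saddle point stand above the separated molecules? How much energy lies between the two sides? How far does each number differ from one level to the next?

The setting, unless another is named: electronic energy, B3LYP-D3(BJ)/def2-SVP, the gas phase, with a barrier measured from the separated molecules. The calculation starts us off with a barrier that comes to 10.8 kcal/mol above the separated molecules, in electronic energy at B3LYP-D3(BJ)/def2-SVP in the gas phase. Across the whole step we write down a reaction energy that comes to -36.7 kcal/mol between the separate, relaxed molecules of the two sides, in electronic energy at B3LYP-D3(BJ)/def2-SVP in the gas phase.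

Next on the board, we strike the dispersion term from our level. That leaves a barrier that comes to 20.6 kcal/mol above the separated molecules, in electronic energy at B3LYP/def2-SVP//B3LYP-D3(BJ)/def2-SVP in the gas phase. Beside it stands a reaction energy that comes to -27.9 kcal/mol between the separate, relaxed molecules of the two sides, in electronic energy at B3LYP/def2-SVP//B3LYP-D3(BJ)/def2-SVP in the gas phase. At B3LYP-D3(BJ)/def2-SVP, in electronic energy, the D3(BJ) dispersion term lowers the barrier, counted from the separated molecules, by 9.8 kcal/mol.

Now we restore the dispersion term and change the basis set. Here we read a barrier that comes to 9.9 kcal/mol above the separated molecules, in electronic energy at B3LYP-D3(BJ)/6-31G(d)//B3LYP-D3(BJ)/def2-SVP in the gas phase. For the whole step we have a reaction energy that comes to -37.4 kcal/mol between the separate, relaxed molecules of the two sides, in electronic energy at B3LYP-D3(BJ)/6-31G(d)//B3LYP-D3(BJ)/def2-SVP in the gas phase. Set against B3LYP-D3(BJ)/def2-SVP, B3LYP-D3(BJ)/6-31G(d)//B3LYP-D3(BJ)/def2-SVP moves the barrier, counted from the separated molecules, by 0.9 kcal/mol: the two values count as about the same; both barriers are in electronic energy in the gas phase.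

We keep that basis set and change the density functional. The board now carries a barrier that comes to 13.1 kcal/mol above the separated molecules, in electronic energy at M06-2X/6-31G(d)//B3LYP-D3(BJ)/def2-SVP in the gas phase. Across the step stands a reaction energy that comes to -39.6 kcal/mol between the separate, relaxed molecules of the two sides, in electronic energy at M06-2X/6-31G(d)//B3LYP-D3(BJ)/def2-SVP in the gas phase. Set against B3LYP-D3(BJ)/def2-SVP, M06-2X/6-31G(d)//B3LYP-D3(BJ)/def2-SVP raises the barrier, counted from the separated molecules, by 2.3 kcal/mol; both barriers are in electronic energy in the gas phase.

The final line changes density functional and basis set at once. It carries a barrier that comes to 15.7 kcal/mol above the separated molecules, in electronic energy at ωB97M-V/def2-TZVP//B3LYP-D3(BJ)/def2-SVP in the gas phase. Next to it we write a reaction energy that comes to -37.2 kcal/mol between the separate, relaxed molecules of the two sides, in electronic energy at ωB97M-V/def2-TZVP//B3LYP-D3(BJ)/def2-SVP in the gas phase. Set against B3LYP-D3(BJ)/def2-SVP, ωB97M-V/def2-TZVP//B3LYP-D3(BJ)/def2-SVP raises the barrier, counted from the separated molecules, by 4.9 kcal/mol; both barriers are in electronic energy in the gas phase.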